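Reading the drawing for what sits at each reacting atom: `O=[C:5]1[CH2:6][C@H:3](OC(F)(F)F)[CH2:2]1>>O=[C:5]=[CH2:6].FC(F)(F)O[CH:3]=[CH2:2]`.

The step drawn here, read from left to right, is a [2+2] cycloreversion of a cyclobutanone to a ketene and an alkene.

The reactant `O=[C:5]1[CH2:6][CH:3](OC(F)(F)F)[CH2:2]1` is a cyclobutanone, a four-membered ring of carbons. Its carbonyl carbon is C5, which bears a doubly bonded oxygen and no hydrogen. C5 has C6 on one side and C2 on the other, and both of these are methylene carbons with two hydrogens each. C3 stands across the ring from C5 and is bonded to both C6 and C2. It bears one hydrogen and the trifluoromethoxy group, attached through that group's oxygen, and the carbon beyond this oxygen carries three fluorines. So C3 holds the one substituent on the ring apart from the carbonyl oxygen, and C2 and C6 carry hydrogens alone.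

Now the four ring bonds, taken one at a time. Two bonds break: C6-C3 and C2-C5. They lie across the ring from each other and share no atom. C6-C5 rises to a double bond. C3-C2 rises to a double bond as well.

The ring is gone, and two molecules stand in its place. `[CH2:6]=[C:5]=O` is the ketene: C5 now has double bonds on both sides, one to its oxygen and one to C6, and C6 has its two hydrogens. `[CH2:2]=[CH:3]OC(F)(F)F` is the alkene: the new double bond joins C3, with its hydrogen and the trifluoromethoxy group, to C2, with its two hydrogens.

Counted from the reactant at its lowest located minimum; in this class one molecule passes through the saddle point; all at B3LYP-D3(BJ)/def2-SVP in the gas phase, the geometries and harmonic frequencies too.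

The energy that vibrations keep at absolute zero, the zero-point energy, differs between starting point and saddle point: that difference is added.

A correction of -2.2 kcal/mol leads from 50.6 kcal/mol in electronic energy to 48.4 kcal/mol with zero-point energy.

44 reactions of the class are counted: their median correction is -2.2 kcal/mol, and four of five run from -2.6 kcal/mol to -2.0 kcal/mol.

For a further reaction of the class: its electronic barrier less 2.2 kcal/mol, margin 0.4 kcal/mol: enough in at least four of five counted reactions.

For this reaction the median correction gives 48.4 kcal/mol, the computed barrier 48.4 kcal/mol: a gap of 0.0 kcal/mol, inside the margin.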